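The drawn reaction is `c1cccc2n(cc([C@H]([C@H:9]3[S:7]C(=NC3=O)NC)C)c21)C(CCCC(O)=O)=O.c12ccccc1C(=O)[N:5]([O:4])C2=O>>C1(N=C(NC)[S:7][C:9]1[C@@H](c1c2ccccc2n(C(CCCC(=O)O)=O)c1)C)=O.[OH:4][N:5]1C(c2c(cccc2)C1=O)=O`. On the left stand the substrate and the phthalimide oxyl. In the substrate, C9 carries H9 and is bonded to S7 and to the carbonyl carbon of the ring. In the phthalimide oxyl, the radical oxygen O4 sits on N5. On the right, C9 has lost H9 and carries the radical, while O4 bears the former H9. In the drawing, C9-H9 breaks and H9-O4 forms.

This is a hydrogen atom transfer to the phthalimide N-oxyl radical.

What should the structures alone say about the energy of this step? The forecaster was shown the drawings, the changing bonds, the method and the questions, but no number. The forecaster reasoned that C9 should carry the radical well. It reasoned that the lone pair of S7 could donate into the half-filled orbital. It argued that the neighbouring ring carbonyl would accept spin density. The forecaster concluded that the C9-H9 bond should be weak. It thought the oxygen-hydrogen bond of the hydroxy imide comparatively strong. It expected a clear release of energy. The forecaster judged the oxyl radical to be electrophilic and the sulfur-bearing carbon to be fairly electron-rich. Polar effects should then help the transition state, with the carbonyl expected to offset this slightly. It reasoned that the driving force should lower the barrier as well.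

Where should H9 stand at the transition state? The forecaster inferred a somewhat early transition state from that release of energy. H9 should then stand closer to C9 than a late transition state would place it. Both distances were expected to lie close together, with H9-O4 the longer of them.

How high is the climb? For the energies, barriers count from the complex of the two partners, in gas-phase free energy (298 K and 1 atm, Grimme's treatment of low modes). The source of the energies and structures is a neural network potential, OrbMol v2. The potential was trained to match ωB97M-V with def2-TZVPD. The electronic energies were corrected by a small network trained on similar steps at the potential's target DFT level. This step has a -3.8 kcal/mol reaction energy, from one end of the path to the other, where the products stay together as one complex. The climb itself comes out as a 16.6 kcal/mol barrier. The blind forecast of 9.0 kcal/mol for the barrier proved 7.6 kcal/mol too low. The barrier counts from a single conformer and arrangement of the partners, and a lower one may exist.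

What do the bonds around the transferring hydrogen show? In the ring, the calculation shows a C9-S7 separation of 1.81 Å at the reactant end, a C9-S7 distance of 1.75 Å at the saddle point and a C9-S7 distance of 1.71 Å at the product end. The oxyl part shows N5-O4 at 1.25 Å in the path's first minimum, an N5-O4 distance of 1.32 Å at the saddle point and an N5-O4 distance of 1.36 Å at the end of the path.

And the hydrogen itself? On the carbon side, the optimised structures give C9-H9 at 1.09 Å in the path's first minimum, then a C9-H9 distance of 1.33 Å at the transition state. The guess of 1.27 Å for C9-H9 turned out 0.06 Å too short.

On the oxygen side come an H9-O4 distance of 0.98 Å in the path's last minimum and an H9-O4 distance of 1.23 Å at the saddle point. The guess of 1.29 Å for H9-O4 was 0.06 Å too long. The drawing leaves out a hydrogen bond from the former H9 to a carbonyl oxygen (two bonds from C9), present at the end. The correction enters the electronic energy only, and the thermal terms are the potential's own.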